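`C[Si](C)(C)O[C:7]1=[CH:8][O:6][C:9]1(C)C>>C[Si](C)(C)O[C:7](=[C:9](C)C)[CH:8]=[O:6]`

`C[C:9]1(C)[O:6][CH:8]=[C:7]1C(=O)C(F)(F)F>>C[C:9](C)=[C:7](C(=O)C(F)(F)F)[CH:8]=[O:6]`

The two reactions drawn here belong to one class: read from left to right, each is a four-electron ring opening of a 2H-oxete.

The one change between the two structures is the group on C7: the trimethylsiloxy member has an oxygen there that carries a silicon with three methyl groups, and the trifluoroacetyl member has a ketone carbonyl there, its carbon joined to C7 and to a trifluoromethyl group. The rest of the drawing is the same in both. Each starting molecule is a four-membered ring of one oxygen and three carbons, with one double bond in the ring. Going round the ring, C7 is double-bonded to C8, C8 bears one hydrogen and is joined to O6, O6 is joined to C9, and C9, which carries two methyl groups, closes back onto C7. In both members the same bonds change. O6-C9 breaks, and no new bond forms between atoms that were apart. C8-C7 drops to a single bond. O6-C8 rises to a double bond, and C7-C9 rises to a double bond. The varied group stands on a ring atom that keeps all its neighbours and sits next to C9, one end of the breaking bond. Each product is an open chain: an aldehyde at C8, with C7 double-bonded to C9, which still bears both methyl groups. The varied group stays on C7.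

The numbers compared are electronic energies at B3LYP-D3(BJ)/def2-SVP; no lower barrier is named where the two lie within 1.0 kcal/mol; either member's barrier starts from the reactant at its lowest located minimum; the geometries come from the gas phase for both media. For the trimethylsiloxy member the barrier in the gas phase is 26.6 kcal/mol, for the trifluoroacetyl member it is 18.9 kcal/mol: the two lie 7.7 kcal/mol apart, and the trifluoroacetyl member has the lower barrier. In a conductor-like polarizable continuum model of acetonitrile the calculation gives 25.0 kcal/mol for the trimethylsiloxy member and 16.5 kcal/mol for the trifluoroacetyl member; the trifluoroacetyl member's is the lower by 8.5 kcal/mol. The trimethylsiloxy member's barrier moves by -1.6 kcal/mol from the gas phase to the conductor-like model of acetonitrile, the trifluoroacetyl member's by -2.4 kcal/mol; the trifluoroacetyl member's barrier less the trimethylsiloxy member's makes a gap of -7.7 kcal/mol before the change and of -8.5 kcal/mol after, a move of 0.8 kcal/mol. Among 367 counted pairs that 263 reactions of the class form, a single barrier moves by a median of 1.8 kcal/mol, the gap of a pair by a median of 0.4 kcal/mol, signs left aside; eight of ten gaps stay within 0.9 kcal/mol; where the gap is called in the gas phase, in 295 pairs, the order holds in the conductor-like model of acetonitrile in 286, turns in none and is too close to call in 9; this pair is one of those counted. Should a further pair of this class come up, the gap in the conductor-like model of acetonitrile is usually found within 0.9 kcal/mol of the gap in the gas phase; a barrier by itself moves by 1.8 kcal/mol in the median, at least twice as far as a gap (0.4 kcal/mol); what is counted is what the change of medium does to a pair's gap, not the error of the continuum model. The gap of this pair moves by 0.8 kcal/mol, which lies within the 0.9 kcal/mol that covers eight cases of ten; the trifluoroacetyl member has the lower barrier in the gas phase and in the conductor-like model of acetonitrile alike: the order holds.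

How often such an estimate holds was counted on some computed cases of the class; for further cases it may hold less often.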